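The forecaster thought first of a nitrogen atom walking along a three-carbon frame. The structures themselves say this much. In the reactant `C/[CH:9]=[CH:7]\[C:2](=[O:3])[NH:8]N`, N8 is bonded to the carbonyl carbon C2, which carries O3 and is joined through C7 to the alkene carbon C9, the carbon that bears the methyl group. In the product `C[C@H:9]([CH:7]=[C:2]=[O:3])[NH:8]N`, N8 sits on C9 instead. The bond N8-C9 forms and the bond N8-C2 breaks. The bond C7-C9 drops to a single bond, and C2-C7 rises to a double bond. The reacting atoms N8, C2, C7 and C9 close a ring of four atoms at the transition state.

The forecaster reasoned that a shift of this kind through such a ring would have poor orbital overlap, so that the barrier should be very high. It reasoned that the methyl group on C9 and the second nitrogen next to N8 would give only slight help. The forecaster argued that the product would give up the conjugation of the amide and of the alkene with the carbonyl group, so that the step should cost energy. From that cost it inferred that the transition state should lie late. The forecaster pictured a forming N8-C9 bond that would already be rather short, and it pictured a breaking N8-C2 bond that would be stretched beyond its usual length without being severed. The breaking bond was expected to be the longer of the two.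

The geometry of the optimised saddle point comes before any energy. It carries a single imaginary frequency of 535i cm-1, and of the stretching of the two forming and breaking bonds in the imaginary mode, N8-C9 makes up 96%. The new bond appears with N8-C9 at 1.95 Å at the transition state, against N8-C9 at 1.47 Å at the product end of the path. On this distance, the blind forecast of 1.95 Å for N8-C9 at the transition state is exactly the calculated value and counts as a hit. The old bond to the carbonyl carbon starts with N8-C2 at 1.38 Å at the reactant end of the path, and the saddle point has N8-C2 at 1.54 Å at the transition state. The forecast of 2.05 Å for N8-C2 is 0.51 Å longer than the calculated value.

How far each bond has come is a question of bond orders, and here charges are IAO charges and bond orders are Wiberg bond orders in the IAO basis, at B3LYP-D3(BJ)/def2-SVP. The ring of reacting atoms shows an N8-C9 bond order of 0.52 at the transition state and an N8-C2 bond order of 0.83. The carbon frame between them has a C7-C9 bond order of 1.28 and a C2-C7 bond order of 1.33, while the carbonyl group keeps a C2-O3 bond order of 1.68. Expressed as progress, N8-C9 has made 52% of its change in bond order, whereas N8-C2 has made 30% of its change in bond order. In the mean, the two forming and breaking bonds have made 41% of their change in bond order on average, and the computed structure has a synchronicity of 0.73 at the transition state. Regarding the course of the motion, the path runs in two stages through a single transition state, with no minimum between them, and along the path N8-C9 changes before N8-C2. As to the place of the saddle point on the path, the blind forecast that the transition state would be late does not hold: the transition state is central.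

The energies remain, and for them a convention is needed: what follows is electronic energy at ωB97M-V/def2-TZVP on geometries from B3LYP-D3(BJ)/def2-SVP in the gas phase wherever nothing else is named, with each barrier counted from the minimum at the reactant end of the path. The two minima are separated by a 22.3 kcal/mol reaction energy in electronic energy between the minima at the two ends of the path at ωB97M-V/def2-TZVP//B3LYP-D3(BJ)/def2-SVP in the gas phase. For the height of the saddle point the geometry level itself yields a barrier of 56.2 kcal/mol in electronic energy above the minimum at the reactant end of the path at B3LYP-D3(BJ)/def2-SVP in the gas phase. A second functional on the same geometries delivers a barrier of 58.6 kcal/mol in electronic energy above the minimum at the reactant end of the path at M06-2X/def2-TZVP//B3LYP-D3(BJ)/def2-SVP in the gas phase. The third functional places the saddle point at a barrier of 57.2 kcal/mol in electronic energy above the minimum at the reactant end of the path at ωB97M-V/def2-TZVP//B3LYP-D3(BJ)/def2-SVP in the gas phase. For this height, the blind forecast of 58.0 kcal/mol for the barrier in electronic energy above the minimum at the reactant end of the path at ωB97M-V/def2-TZVP//B3LYP-D3(BJ)/def2-SVP in the gas phase lies 0.8 kcal/mol over the calculated value and counts as a hit.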